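`Nc1ncnc2c1nc(Sc1cc3c(cc1Br)CCC3)n2C[CH2:7][CH:6]1[CH2:1][CH2:3][N:2]([CH:9]=[O:4])[CH2:8][CH2:5]1`

On both sides of this step the formyl group stays on N2, the chain through C7 stays on C6, and the aminopurine and the sulfur-linked bromoindane at the far end of that chain keep every bond.

`Nc1ncnc2c1nc(Sc1cc3c(cc1Br)CCC3)n2C[CH2:7][CH:6]1[CH2:1][CH2:3][N:2]([CH:9]=[O:4])[CH2:8][CH2:5]1`

The neural network potential OrbMol v2 gave both geometries and energies. The moving part is the ring itself, C5-C8-N2-C3-C1-C6, in which N2 and C6 stand opposite each other, with C3 and C1 along one arm and C8 and C5 along the other. The step is a piperidine ring leaving its chair. From the chair the ring moves to a twist-boat. C7 on C6 is equatorial in the starting chair. The step stops short of the other chair, which was left out.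

The forecaster began at N2, where the formyl group made an amide nitrogen whose lone pair was delocalised into the C9-O4 carbonyl, which kept the nitrogen nearly planar, flattened the ring at that end and held C9, O4, C8 and C3 roughly in one plane. From that reading the path was taken to resemble the chair-to-twist-boat change of a carbocycle, only softened, as torsions about N2-C3 and N2-C8 cost less than those about ordinary carbon-carbon bonds. The transition state was pictured as half-chair-like, with several ring atoms close to one plane, and as N2 already favoured planarity, part of that distortion counted as prepaid, which placed the barrier a little below the all-carbon value. The amide was expected to stay conjugated throughout, the twisting lying mainly in the ring carbons, and the formyl group was judged cheap to carry, with no substituents at C3 or C8 to meet it. At C6 the side chain through C7 was thought able to stay pseudo-equatorial in the twist-boat, escaping any flagpole or axial penalty, while it swung a little and left the purine and aryl sulfide as spectators with little change in their dispersion contact. The twist-boat, with some eclipsing retained and the staggered arrangement lost, was placed above the chair by slightly less than in the carbocycle.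

Values are gas-phase electronic energy, measured from the starting form. The path crosses a saddle point 6.3 kcal/mol above the start. The path was followed from a single initial conformer. Counted from the start, the final form is 4.5 kcal/mol higher. The final form sits behind a return barrier of 1.8 kcal/mol. At the transition state the sum of the three bond angles at N2 comes to 360°; it is about 360° in the chair and about 360° in the twist-boat. At the saddle point the tilt about N2-C9, counted from flat, comes to about 5°. The potential aims to copy ωB97M-V in def2-TZVPD. The forecast can now be set beside these values. On the barrier the forecaster named 10.0 kcal/mol, which is 3.7 kcal/mol too high. For end minus start the guess was 4.6 kcal/mol, 0.1 kcal/mol too high.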